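How far along its path does the saddle point of this step lie, and how does that stand among steps of the same kind?

Let us take it slowly, starting from the drawing: `O=C[C:7]#[N+:3][S-:8].COC(=O)[C:9]#[C:6]C(F)(F)F>>COC(=O)[c:9]1[c:7](C=O)[n:3][s:8][c:6]1C(F)(F)F`. Look at what sits on each reacting atom. On the left stands a chain of three atoms, C7, N3 and S8, with a triple bond joining C7 to N3. N3 carries a formal positive charge and S8 a formal negative one. S8 is the end of the chain and bears no further group, and N3, in the middle, bears none either. C7 carries a formyl group, so an aldehyde carbonyl lies directly beside that reacting carbon. The second molecule has a triple bond between C9 and C6. C9 carries a methyl ester group, joined through its carbonyl carbon, and C6 carries a trifluoromethyl group. Neither alkyne carbon bears a hydrogen, so both ends of that triple bond are substituted.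

As drawn, from left to right, this step is a 1,3-dipolar cycloaddition of a nitrile sulfide to an alkyne.

Now go through the step bond by bond. Two bonds form: C7-C9 and S8-C6. The drawing pairs the formyl-bearing carbon with the ester-bearing carbon, and the sulfur end with the carbon that holds the trifluoromethyl group. C7-N3 is drawn as a triple bond on the left and as a ring bond on the right. C9-C6 is likewise drawn as a triple bond on the left and as a ring bond on the right. The link between nitrogen and sulfur is present on both sides of the arrow.

The product is a five-membered ring, and walking round it gives C9, C7, N3, S8 and C6, then back to C9. Nitrogen and sulfur stand side by side in that ring, and the drawn product has no formal charges. On the ring, the ester group stands between the formyl group and the trifluoromethyl group. All three groups stay on the carbons that carried them at the start, and every atom of the two molecules is found in the product.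

A bond's progress is the share made of its change in Wiberg bond order from end to end of the path; the energies, electronic, in the gas phase, at B3LYP-D3(BJ)/def2-SVP, count from the complex of the two partners. This step's barrier is 8.1 kcal/mol and its reaction energy -79.8 kcal/mol. At the saddle point C7-C9 measures 2.42 Å (bond order 0.18) and S8-C6 measures 2.70 Å (bond order 0.20). 16%: so far, on the mean, the two forming bonds have come at the saddle point; over 205 steps of the class, computed alike, the median is 18%, and the middle eight tenths run from 16% to 20%: this step lies at the lower edge of that span. Up to a reaction energy of -75.4 kcal/mol, their median, these steps make up the more downhill half, with saddle points at a median of 17%; the other half at 19%: in this class the bonds have come less far at the saddle points of the more downhill steps; this step is of the more downhill half. Its class beside two others computed alike, in the order of their median reaction energies; each gives that median and the median of how far the bonds have come at the saddle points: this step's class, 205 steps: -75.4 kcal/mol, 18%; a propargyl Claisen-type [3,3]-sigmatropic rearrangement to an allene, 120 steps: -24.9 kcal/mol, 38%; a [1,5]-sigmatropic shift of a silyl group around a cyclopentadiene ring, 152 steps: +1.4 kcal/mol, 51%. For steps much like this one the more reliable ωB97M-V/def2-TZVP puts the reaction energy about 11 kcal/mol lower than B3LYP-D3(BJ)/def2-SVP does, which would make it about -91 kcal/mol for this step. At ωB97M-V/def2-TZVP the median reaction energy for this step's class would be about -83 kcal/mol in place of -75.4 kcal/mol.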